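Groups on the reacting atoms, read straight off the drawing: `CC[C:8](C(=O)OC)=[N+:1]=[N-:9].CC(=O)[C:3]#[CH:4]>>CC[C@@:8]1(C(=O)OC)[N:1]=[N:9][CH:4]=[C:3]1C(C)=O`. On the left stands a diazo ester. Its C8 carries an ethyl group and a methyl ester group, and the ester carbonyl carbon sits directly on C8. C8 is double-bonded to N1, the middle nitrogen with the formal plus charge, and N1 is joined to the terminal N9 with the formal minus charge. On the right stands a small alkynyl ketone with a triple bond between C3 and C4. C3 bears the acetyl group, its carbonyl carbon directly attached, and C4 is the terminal alkyne carbon with one hydrogen. Each new bond joins one end of the diazo unit to one end of the alkyne. C8-C3 forms between the two carbons that carry carbonyl groups, and N9-C4 forms between the terminal nitrogen and the hydrogen-bearing alkyne carbon. In the same step C8-N1 drops to a single bond and C3-C4 drops to a double bond. The product holds a new five-membered ring, in which C8, with four single bonds, is the one saturated ring atom.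

44 reactions that we have computed ourselves make up a card (a summary in numbers, counted over reactions of one class) of this reaction's class: each is, as drawn, a 1,3-dipolar cycloaddition of a diazo compound to an alkyne; all of them pair a diazo compound with a terminal alkyne; where a reaction has more than one path, the card counts the one that bonds the substituted carbon of the alkyne to the carbon end of the dipole. The setting: electronic energy, ωB97M-V/def2-TZVP//B3LYP-D3(BJ)/def2-SVP, the gas phase; a barrier is measured from the separated molecules. With 15.3 kcal/mol as their median, eight of ten of the card's barriers fall between 12.3 kcal/mol and 18.8 kcal/mol. The card's test on itself: each member is left out in turn and given the median of the others; the mean absolute error is 2.6 kcal/mol, and 55% of the estimates lie within two kcal/mol. For this reaction, left out of the count, the card says 15.6 kcal/mol. Computed for this reaction itself, the barrier is 12.9 kcal/mol. Among the card's barriers this one lies inside the span that holds eight of ten. By 2.7 kcal/mol the estimate is too high: a miss about as large as the card's mean error, 2.6 kcal/mol. At the saddle point, in eight of ten of the card's reactions C8-C3 measures between 2.24 Å and 2.34 Å; the card's estimate is 2.27 Å, the calculated length 2.32 Å; in eight of ten of the card's reactions N9-C4 measures between 2.12 Å and 2.33 Å; the card's estimate is 2.30 Å, the calculated length 2.10 Å.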